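What sits on the reacting atoms has to be known before anything else, and the drawing settles it: `C/[CH:9]=[CH:5]/[CH:1]=[CH2:7].c1cc(C[CH:3]=[O:2])ccn1>>C[C@H:9]1[CH:5]=[CH:1][CH2:7][C@@H:3](Cc2ccncc2)[O:2]1`. C9 carries a methyl group and one hydrogen. C7 is a plain methylene end, and C5 and C1, the two carbons between C9 and C7, carry one hydrogen each. C3 is the aldehyde carbon: it holds one hydrogen, the doubly bonded O2, and a methylene group that leads on to a six-membered ring with one nitrogen. O2 has no other substituent.

The step drawn here, read from left to right, is a hetero-Diels-Alder reaction of a diene with a heterodienophile.

What must change? Two bonds form, C7-C3 and C9-O2, and the product ring holds C9, C5, C1, C7, C3 and O2. C3-O2, C7-C1 and C5-C9 each drop to a single bond, and C1-C5 rises to a double bond. At the saddle point the reacting atoms form a ring of six atoms, and the structure is endo.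

The saddle point and the minima on both sides were optimised at B3LYP-D3(BJ)/def2-SVP, and each other level named below is a single point on those geometries. A sceptic then has two questions. How high is the barrier at each level? And how far apart do those numbers stand?

For what comes next, energies are given in electronic energy at B3LYP-D3(BJ)/def2-SVP in the gas phase and a barrier is counted from the separated molecules, unless something else is named. The starting figure for this step is a barrier of 13.8 kcal/mol at B3LYP-D3(BJ)/def2-SVP in the gas phase, in electronic energy, above the separated molecules. What do the other levels report for the same saddle point? One single point brings a barrier of 25.6 kcal/mol at B3LYP/def2-SVP//B3LYP-D3(BJ)/def2-SVP in the gas phase, in electronic energy, above the separated molecules. A second brings a barrier of 11.9 kcal/mol at PBE0-D3(BJ)/def2-SVP//B3LYP-D3(BJ)/def2-SVP in the gas phase, in electronic energy, above the separated molecules. The third brings a barrier of 16.3 kcal/mol at M06-2X/6-31G(d)//B3LYP-D3(BJ)/def2-SVP in the gas phase, in electronic energy, above the separated molecules.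

A barrier alone leaves open what the whole step releases or costs, so what does each level give for the two ends? The optimised structures give a reaction energy of -29.1 kcal/mol at B3LYP-D3(BJ)/def2-SVP in the gas phase, in electronic energy, between the separate, relaxed molecules of the two sides. The single points give, in the same sequence as before, a reaction energy of -22.1 kcal/mol at B3LYP/def2-SVP//B3LYP-D3(BJ)/def2-SVP in the gas phase, in electronic energy, between the separate, relaxed molecules of the two sides. Next comes a reaction energy of -37.3 kcal/mol at PBE0-D3(BJ)/def2-SVP//B3LYP-D3(BJ)/def2-SVP in the gas phase, in electronic energy, between the separate, relaxed molecules of the two sides. The last entry is a reaction energy of -35.9 kcal/mol at M06-2X/6-31G(d)//B3LYP-D3(BJ)/def2-SVP in the gas phase, in electronic energy, between the separate, relaxed molecules of the two sides.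

Now back to the barrier, and to the distance of each level from the level of the geometry: how large is each shift, and in which direction does it go? Taking the levels in the same sequence again, in electronic energy in the gas phase, the change from B3LYP-D3(BJ)/def2-SVP to B3LYP/def2-SVP//B3LYP-D3(BJ)/def2-SVP raises the barrier, counted from the separated molecules, by 11.8 kcal/mol. For the next one, in electronic energy in the gas phase, the change from B3LYP-D3(BJ)/def2-SVP to PBE0-D3(BJ)/def2-SVP//B3LYP-D3(BJ)/def2-SVP lowers the barrier, counted from the separated molecules, by 1.9 kcal/mol. And for the remaining one, in electronic energy in the gas phase, the change from B3LYP-D3(BJ)/def2-SVP to M06-2X/6-31G(d)//B3LYP-D3(BJ)/def2-SVP raises the barrier, counted from the separated molecules, by 2.5 kcal/mol.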